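I take the step as drawn: `C1CC1[C:2]#[N+:5][O-:1].C[C:3](c1c(F)c(F)c(F)c(F)c1F)=[O:9]>>C[C@@:3]1(c2c(F)c(F)c(F)c(F)c2F)[O:1][N:5]=[C:2](C2CC2)[O:9]1`. Two bonds have to be made, C2-O9 and O1-C3. No bond breaks outright. C2-N5 is drawn triple on the left and double on the right. O9-C3 drops to a single bond. The step drawn here, read from left to right, is a 1,3-dipolar cycloaddition of a nitrile oxide to a carbonyl group. Partner A is `[O-:1][N+:5]#[C:2]C1CC1`, which bears O1, C2 and N5, and partner B is `C[C:3](=[O:9])c1c(F)c(F)c(F)c(F)c1F`, which bears C3 and O9.

Now the neighbours. C2 carries a cyclopropyl ring. C3 carries a methyl group and a pentafluorophenyl ring with five fluorines on it. The product holds a five-membered ring. I write down what is open. How close are the joining atoms at the saddle point? How far have the new bonds come? Which partner gives electrons? How high is the climb, what does bending each partner cost, and where does the step end? I take these one at a time.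

Geometry comes next. The optimised saddle point has lengths of 1.94 Å for C2-O9 and 2.09 Å for O1-C3 at the transition state. The finished ring has C2-O9 measuring 1.36 Å at the product end of the path and O1-C3 measuring 1.44 Å.

Now I want bond orders, and I fix my terms: by bond order is meant the Wiberg bond order in the IAO basis, by charge the IAO charge, at B3LYP-D3(BJ)/def2-SVP. The saddle point has C2-O9 with a bond order of 0.32 at the transition state and O1-C3 with a bond order of 0.31. The two forming bonds have made 32% of their change in bond order on average. How evenly do they move? The calculation finds a synchronicity of 0.98 at the transition state. What of the old bonds? The same structure holds C2-N5 with a bond order of 2.10 at the transition state, O9-C3 with a bond order of 1.50 and O1-N5 with a bond order of 1.30. Where does this point lie between the two ends? The saddle point is early. Does the path pause anywhere on the way? The path runs in one stage.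

Next, the electrons. I compare the two orbital pairings: the gap from the HOMO of partner A to the LUMO of partner B at B3LYP-D3(BJ)/def2-SVP, 4.3 eV, is smaller than the gap from the HOMO of partner B to the LUMO of partner A at B3LYP-D3(BJ)/def2-SVP, 7.9 eV. I check that against the atoms. O1 carries a charge of -0.41 e on O1 at the reactant end of the path and a charge of -0.36 e on O1 at the transition state. C3 carries a charge of 0.39 e on C3 at the reactant end of the path and a charge of 0.35 e on C3 at the transition state.

Now the climb. I settle my convention: unless something else is named, an energy here is an enthalpy at ωB97M-V/def2-TZVP on geometries from B3LYP-D3(BJ)/def2-SVP in the gas phase and a barrier is counted from the separated molecules. The step needs a 7.8 kcal/mol barrier in enthalpy above the separated molecules at ωB97M-V/def2-TZVP//B3LYP-D3(BJ)/def2-SVP in the gas phase.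

What does the bending cost each partner? The electronic distortion energy of partner B at B3LYP-D3(BJ)/def2-SVP in the gas phase, 6.5 kcal/mol, is smaller than that of partner A, 25.5 kcal/mol. Once bent, the two partners meet with an electronic interaction energy of -26.7 kcal/mol between the two distorted partners at the transition state at B3LYP-D3(BJ)/def2-SVP in the gas phase.

Where does the step end? The closed ring lies at a reaction energy of -37.4 kcal/mol in enthalpy between the separate, relaxed molecules of the two sides at ωB97M-V/def2-TZVP//B3LYP-D3(BJ)/def2-SVP in the gas phase.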